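`CC(C)O[C:4]1=[CH:7][C@:8](C)([C:5](C)=O)[CH:6]=[CH:1]1`

Note to self: read the drawing before touching any energy. C8 is the one saturated ring carbon here, and it carries a methyl group and an acetyl group, bonded through the carbonyl carbon C5. Next to it stands C6, a ring carbon with one hydrogen, double-bonded to C1. On its other side stands C7, double-bonded to C4, and C4 carries the isopropoxy group. The step as drawn: `CC(C)O[C:4]1=[CH:7][C@:8](C)([C:5](C)=O)[CH:6]=[CH:1]1>>CC(C)O[C:4]1=[CH:1][C@@H:6]([C:5](C)=O)[C:8](C)=[CH:7]1`. As drawn, from left to right, this step is a [1,5]-sigmatropic shift of an acyl group around a cyclopentadiene ring.

Bookkeeping on the drawing: C5-C6 forms and C5-C8 breaks. C8-C7 rises to a double bond and C1-C4 rises to a double bond, while C6-C1 drops to a single bond and C4-C7 drops to a single bond. C8 ends up as a ring alkene carbon that keeps its methyl group. C6 ends up with its hydrogen and the acetyl group. The isopropoxy group stays on C4 on both sides of the arrow.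

From the structures alone, one would expect a single event with no intermediate. The forecaster reasoned that the carbonyl carbon could accept electron density from the ring diene, and that this would stabilise a bridged transition state. The two bonds at C5 were expected to change together, with no discernible ordering. The forecaster argued that the product alkene would be more substituted and the step mildly exothermic. That should make the transition state central. The forecaster thought that acyl groups should migrate easily in such a ring, and it guessed a figure for the barrier from that.

Conventions, so that later me has them: unless something else is named, an energy here is an electronic energy at B3LYP-D3(BJ)/def2-SVP in the gas phase, and a barrier is counted from the minimum at the reactant end of the path. By bond order is meant the Wiberg bond order in the IAO basis.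

Where does the transition state lie? The transition state lies at 51% of the stretch of the path in which the bonds change. Now C5 and its two ring partners C6 and C8: at 51% of the stretch of the path in which the bonds change the electronic energy at B3LYP-D3(BJ)/def2-SVP in the gas phase is 18.4 kcal/mol above the minimum at the reactant end of the path, with C5-C6 at 1.94 Å (bond order 0.40), C5-C8 at 1.92 Å (0.42). For the climb to this saddle point the calculation gives a barrier in electronic energy above the minimum at the reactant end of the path at B3LYP-D3(BJ)/def2-SVP in the gas phase that comes to 18.4 kcal/mol. Beside it stands a barrier in electronic energy above the minimum at the reactant end of the path at ωB97M-V/def2-TZVP//B3LYP-D3(BJ)/def2-SVP in the gas phase that comes to 21.1 kcal/mol. On the height, the blind forecast of 22.0 kcal/mol for the barrier in electronic energy above the minimum at the reactant end of the path at B3LYP-D3(BJ)/def2-SVP in the gas phase was 3.6 kcal/mol too high. As for its place on the path, the blind forecast that the transition state would be central holds: judged by how far the bond changes have come, the transition state is central. The sequence of the two bonds is the next item: the forecast that the two bonds would change together along the path is left without a verdict here. The forecast that the path would run in one stage holds: along the path the bonds change in one stage.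

Then the same pair, C5-C6 and C5-C8: at 99% of the stretch of the path in which the bonds change the electronic energy at B3LYP-D3(BJ)/def2-SVP in the gas phase is 0.7 kcal/mol above the minimum at the reactant end of the path, with C5-C6 at 1.57 Å (bond order 0.88), C5-C8 at 2.27 Å (0.07). The point at 99% of that stretch is not the path's end: its energy stands 6.4 kcal/mol above the minimum at the product end of the path. For the whole step the calculation finds a -5.7 kcal/mol reaction energy in electronic energy between the minima at the two ends of the path at B3LYP-D3(BJ)/def2-SVP in the gas phase.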